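`C=[C:2](C)/[C:3](=[C:6](/N)O)[NH2:8]`

What has to happen to the skeleton? C6-C2 forms and C3-C2 breaks. Those are the two changes that the drawn structures demand, and it pays to check them against the atoms before asking for any energy.

The starting molecule is `C=[C:2](C)/[C:3](=[C:6](/N)O)[NH2:8]`. C2 is the inner carbon of an isopropenyl group, bearing a methyl group and a terminal methylene. It is attached to C3, which carries the amino nitrogen N8 and is drawn with a double bond to C6. C6 in turn holds a second amino group and a hydroxyl group. The product is `C=[C:2](C)[C:6](N)(O)[C-:3]=[NH2+:8]`. There the isopropenyl group stands on C6, which now has four single bonds. C3 is left with two neighbours and a formal negative charge, and N8 carries a formal positive charge. In the drawing C6-C3 drops to a single bond, while C3-N8 rises to a double bond. So the isopropenyl group moves from one carbon to its neighbour, and charges are drawn apart where none were drawn at the start.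

What does the saddle point look like? The reacting atoms C2, C3 and C6 form a ring of three atoms there.

Now the questions that matter to a sceptic. How high is the climb to that point? How much does the answer depend on the method that is asked? Before any number can be read, its terms must be fixed: the level is B3LYP-D3(BJ)/def2-SVP in the gas phase and the energies are given in electronic energy, unless something else is named; a barrier is counted from the minimum at the reactant end of the path.

At the geometry's own level the calculation gives a 64.5 kcal/mol barrier in electronic energy above the minimum at the reactant end of the path at B3LYP-D3(BJ)/def2-SVP in the gas phase. The energy of the product end against the reactant end is the next thing to know, and the calculation gives a reaction energy of 41.9 kcal/mol in electronic energy between the minima at the two ends of the path at B3LYP-D3(BJ)/def2-SVP in the gas phase.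

What happens when the same functional is taken in its plain form, with the same basis set? The calculation gives a 64.9 kcal/mol barrier in electronic energy above the minimum at the reactant end of the path at B3LYP/def2-SVP//B3LYP-D3(BJ)/def2-SVP in the gas phase, and going from B3LYP-D3(BJ)/def2-SVP to B3LYP/def2-SVP//B3LYP-D3(BJ)/def2-SVP, in electronic energy in the gas phase, moves the barrier, counted from the minimum at the reactant end of the path, by 0.4 kcal/mol, which counts as about the same. For the two ends of the path it gives a reaction energy of 42.6 kcal/mol in electronic energy between the minima at the two ends of the path at B3LYP/def2-SVP//B3LYP-D3(BJ)/def2-SVP in the gas phase.

Next comes another functional with another basis set. The calculation gives a 63.9 kcal/mol barrier in electronic energy above the minimum at the reactant end of the path at M06-2X/def2-TZVP//B3LYP-D3(BJ)/def2-SVP in the gas phase, and going from B3LYP-D3(BJ)/def2-SVP to M06-2X/def2-TZVP//B3LYP-D3(BJ)/def2-SVP, in electronic energy in the gas phase, moves the barrier, counted from the minimum at the reactant end of the path, by 0.6 kcal/mol, which counts as about the same. Beside it stands a reaction energy of 39.2 kcal/mol in electronic energy between the minima at the two ends of the path at M06-2X/def2-TZVP//B3LYP-D3(BJ)/def2-SVP in the gas phase.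

One functional remains, with that same second basis set. What does it make of the two ends of the path? The calculation gives a reaction energy of 36.2 kcal/mol in electronic energy between the minima at the two ends of the path at ωB97M-V/def2-TZVP//B3LYP-D3(BJ)/def2-SVP in the gas phase. And the climb? The calculation gives a 63.4 kcal/mol barrier in electronic energy above the minimum at the reactant end of the path at ωB97M-V/def2-TZVP//B3LYP-D3(BJ)/def2-SVP in the gas phase, and going from B3LYP-D3(BJ)/def2-SVP to ωB97M-V/def2-TZVP//B3LYP-D3(BJ)/def2-SVP, in electronic energy in the gas phase, lowers the barrier, counted from the minimum at the reactant end of the path, by 1.1 kcal/mol.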